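`N#C[C:6]1=[C:9](c2ccoc2)[C@@H:2]2O[C@H:5]1[CH:7]=[CH:3]2>>N#C[c:6]1[c:9](-c2ccoc2)[cH:2]o[cH:5]1.[CH:3]#[CH:7]`

`N#C[C:6]1=[C:9](c2ccccc2F)[C@H:2]2O[C@@H:5]1[CH:7]=[CH:3]2>>N#C[c:6]1[c:9](-c2ccccc2F)[cH:2]o[cH:5]1.[CH:3]#[CH:7]`

The two reactions drawn here belong to one class: read from left to right, each is a retro-Diels-Alder loss of an alkyne from a 7-oxanorbornadiene to a furan.

What stays the same in both reactions is the core. The 3-furyl member and the 2-fluorophenyl member share one bicycle: a six-carbon ring, running C2, C3, C7, C5, C6, C9, with an oxygen bridging the ring carbons C2 and C5. This core holds two double bonds, one between C3 and C7 and the other between C6 and C9, and C6 carries a cyano group.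

Two bonds break, C2-C3 and C5-C7. No bond forms between atoms that were apart. C3 and C7 leave as one unit, and C7-C3 becomes the triple bond of acetylene. The five-membered ring that remains, made of C2, C9, C6, C5 and the oxygen, becomes a furan: C2-C9 rises to a double bond, C6-C5 rises to a double bond, and C9-C6 drops to a single bond.

The one change is the group on C9. The 3-furyl member has a furan ring there. The 2-fluorophenyl member has a benzene ring with fluorine on the carbon next to the point of attachment. C9 belongs to neither breaking bond; it is bonded directly to C2, one end of C2-C3.

Each reaction gives acetylene and a furan with hydrogen on C2 and C5, the cyano group on C6 and the changed group on C9.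

No lower barrier is named where the two lie within 1.0 kcal/mol; the two barriers have one kind of zero: the reactant at its lowest located minimum; the barriers are told in electronic energy, in the gas phase; one set of geometries, from B3LYP-D3(BJ)/def2-SVP, serves both levels.

At B3LYP-D3(BJ)/def2-SVP the calculation gives 40.3 kcal/mol for the 3-furyl member and 39.1 kcal/mol for the 2-fluorophenyl member; between the two lies a gap of 1.2 kcal/mol, the 2-fluorophenyl member being the lower.

At B3LYP-D3(BJ)/def2-TZVP the barrier is 38.8 kcal/mol for the 3-furyl member and 37.6 kcal/mol for the 2-fluorophenyl member: the two lie 1.2 kcal/mol apart, and the 2-fluorophenyl member has the lower barrier.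

Set against B3LYP-D3(BJ)/def2-SVP, B3LYP-D3(BJ)/def2-TZVP moves the 3-furyl member's barrier by -1.5 kcal/mol and the 2-fluorophenyl member's by -1.5 kcal/mol; the gap, the 2-fluorophenyl member's barrier less the 3-furyl member's, stays at -1.2 kcal/mol: no move, to the tenth.

Over 202 counted pairs, made of 157 reactions of this class, a barrier's move has a median size of 1.6 kcal/mol, a gap's move one of 0.2 kcal/mol, and eight of ten gaps move by no more than 0.4 kcal/mol; the order that is called at B3LYP-D3(BJ)/def2-SVP, in 95 pairs, stands at B3LYP-D3(BJ)/def2-TZVP in 87, is turned round in none and is too close to call in 8; this pair is among those counted.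

As for a further pair of this class, take the gap at B3LYP-D3(BJ)/def2-SVP as the estimate of the gap at B3LYP-D3(BJ)/def2-TZVP, usually to within 0.4 kcal/mol; a barrier by itself moves by 1.6 kcal/mol in the median, at least twice as far as a gap (0.2 kcal/mol); the 0.4 kcal/mol comes from the spread of the gaps' moves and holds nothing of the error of either level.

The gap of this pair moves by 0.0 kcal/mol, which lies within the 0.4 kcal/mol of eight in ten; the pair's order holds: the 2-fluorophenyl member has the lower barrier at B3LYP-D3(BJ)/def2-SVP and at B3LYP-D3(BJ)/def2-TZVP.

How often such an estimate holds was counted on some computed cases of the class; for further cases it may hold less often.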